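To the forecaster, the first thought on seeing `C[CH-:9]/[NH+:3]=[N:8]\[C@@H:6](O)[CH3:7]` beside `C[CH:9]([NH:3]/[N:8]=[CH:6]/O)[CH3:7]` was that a methyl group should be handed within one molecule from the carbinol carbon to the carbanionic carbon. The drawn structures show what must change. In the reactant C7 is bonded to C6, which also bears the hydroxyl group, while C9 carries a formal negative charge and N3 a formal positive one. In the product C7 is bonded to C9, and neither formal charge remains. Between the two pictures C7-C6 breaks and C9-C7 forms. The reacting atoms C9, N3, N8, C6 and C7 make up a ring of five atoms at the transition state.

The forecaster reasoned that the electron pair of the breaking bond would go into a new double bond at C6 and would not be released as a carbanion. It pictured the methyl carbon as roughly flattened between its two partners. The forecaster argued that an alkyl group should migrate poorly in a cyclic array of this kind, because the methyl carbon was thought to have no orbital suited to bridging the two carbons, and that this should push the barrier up. Against that, the forecaster judged the reactant to be a charge-separated species with a poorly stabilised carbanion, and it judged the product to be a neutral molecule, so the step should release much energy. The forecaster inferred that such a step would have a transition state close to the reactant in character, with the breaking bond expected to be only a little stretched and the forming bond expected to be long. The forecaster concluded that the barrier should stand below that of an unassisted methyl migration.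

The geometry of the saddle point comes next. The calculation gives C7-C6 at 2.18 Å and C9-C7 at 2.33 Å at the transition state. For what follows on the bonding, bond orders are Wiberg bond orders in the IAO basis and charges are IAO charges, at B3LYP-D3(BJ)/def2-SVP on the data set's geometries. The methyl carbon is held at the saddle point by a bond order of 0.44 for C7-C6 at the transition state and a bond order of 0.40 for C9-C7. On how far each has changed: C7-C6 has made 56% of its change in bond order, and C9-C7 has made 39% of its change in bond order. On average the two forming and breaking bonds stand at 47% of their change in bond order. In the bridge, where N3-N8 drops to a single bond and C6-N8 rises to a double bond, the saddle point shows a bond order of 1.33 for C9-N3 and a bond order of 1.42 for C6-N8. The charges at the three carbons of the transfer are given as C9 with a charge of -0.05 e, C7 with a charge of -0.53 e and C6 with a charge of 0.18 e.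

The question of height remains, and a convention is needed for it: barriers are counted from the reactant as the data set optimised it on its own; unless something else is named they are given in electronic energy, in the gas phase, at B3LYP-D3/TZVP. The RGD1 data set gives the energies, at B3LYP-D3/TZVP; ours, on the set's geometries, are the bond orders and charges, at B3LYP-D3(BJ)/def2-SVP; the set assigned the saddle point to this reaction with a trained classifier, and it reports no path followed from it at a DFT level. The data set lists this step in the opposite direction: the side told here as the reactant is the one that it lists as the product, and the barrier told here is counted from the data set's own energies of the saddle point and of that side. For the methyl transfer the calculation gives a barrier in electronic energy at B3LYP-D3/TZVP in the gas phase (above the reactant as the data set optimised it on its own) that comes to 44.0 kcal/mol. The two sides are separated by a reaction energy of -15.4 kcal/mol in electronic energy at B3LYP-D3/TZVP in the gas phase (between the molecules of the two sides, each as the data set optimised it on its own). For the back reaction the calculation gives a reverse barrier in electronic energy at B3LYP-D3/TZVP in the gas phase (above the product as the data set optimised it on its own) that comes to 59.4 kcal/mol.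

The verdicts can now be set out item by item. On the breaking bond: the blind forecast of 2.05 Å for C7-C6 at the transition state is 0.13 Å shorter than the calculated value and counts as a hit. On the forming bond: the forecast of 2.25 Å for C9-C7 is 0.08 Å shorter than the calculated value and counts as a hit. On the character of the saddle point: the blind forecast that the transition state would be early does not hold: the saddle point is central. On the height: the blind forecast of 30.0 kcal/mol for the barrier in electronic energy at B3LYP-D3/TZVP in the gas phase (above the reactant as the data set optimised it on its own) lies 14.0 kcal/mol under the calculated value.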